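Start with what sits on the reacting atoms. In `[CH3:5][OH:1]` you have C5 carrying three hydrogens, H5 among them, and O1, which carries H1. In `[O:2]=[C:9](C(F)F)C(F)(F)F` you have C9 double-bonded to O2, and C9 has a difluoromethyl group on one side and a trifluoromethyl group on the other. Both molecules are neutral as drawn. Here is the step: `[CH3:5][OH:1].FC(F)[C:9](C(F)(F)F)=[O:2]>>[CH2:5]=[O:1].FC(F)[C@@H:9](C(F)(F)F)[OH:2]`. The step drawn here, read from left to right, is an uncatalysed transfer of two hydrogens from an alcohol to a carbonyl group. Which bonds must change? H5-C9 and H1-O2 form, while H5-C5 and O1-H1 break. In the drawing C5-O1 rises to a double bond and C9-O2 drops to a single bond. You end with `C=O` and `[OH:2][C@@H:9](C(F)F)C(F)(F)F`, and C9 now bears four different groups.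

What would you expect from the structures alone? The forecaster reasoned that the two fluorinated groups would make C9 a hungry acceptor. It judged that a bare alcohol carbon would give up hydride at a heavy cost. The forecaster expected the missing metal or base to keep the barrier up. It expected the fluorinated groups to bring the barrier under that of an ordinary pair of alcohol and carbonyl. The forecaster expected H5-C5 to stretch before H5-C9 gained much strength. It reasoned that C5 would have to build positive character first. A downhill step with a strong acceptor should place the transition state midway. The whole motion should pass through one concerted stage with no hidden intermediate.

Now walk along the path. The level is B3LYP-D3(BJ)/def2-SVP in the gas phase and the energies are given in electronic energy, unless something else is named; a barrier is counted from the complex of the two partners. Bond orders are Wiberg bond orders in the IAO basis. Keep your eye on H5 and H1. 24% into the stretch of the path in which the bonds change, the electronic energy at B3LYP-D3(BJ)/def2-SVP in the gas phase stands at 10.3 kcal/mol above the complex of the two partners; H5-C9 is 1.76 Å long (bond order 0.10), H1-O2 is 1.59 Å long (0.12), H5-C5 is 1.13 Å long (0.84), O1-H1 is 0.98 Å long (0.75). Where does the transition state lie? The transition state comes at 54% of the stretch of the path in which the bonds change. Look at H5 and H1 there: 54% into the stretch of the path in which the bonds change, the electronic energy at B3LYP-D3(BJ)/def2-SVP in the gas phase stands at 20.5 kcal/mol above the complex of the two partners; H5-C9 is 1.33 Å long (bond order 0.47), H1-O2 is 1.27 Å long (0.36), H5-C5 is 1.36 Å long (0.45), O1-H1 is 1.13 Å long (0.50). As for the place of the transition state, the blind forecast that the transition state would be central holds: the four forming and breaking bonds have made 49% of their change in bond order at the transition state, on average: by that measure (under 40% early, over 60% late) it is central; where it lies on the way, in per cent of the stretch, is another measure.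

How high is that pass? The calculation gives a 26.6 kcal/mol barrier in electronic energy above the complex of the two partners at ωB97M-V/def2-TZVP//B3LYP-D3(BJ)/def2-SVP in the gas phase. Beside it you have a 20.5 kcal/mol barrier in electronic energy above the complex of the two partners at B3LYP-D3(BJ)/def2-SVP in the gas phase. The blind forecast of 31.0 kcal/mol for the barrier in electronic energy above the complex of the two partners at B3LYP-D3(BJ)/def2-SVP in the gas phase lies 10.5 kcal/mol over the calculated value.

Do the bonds change together or one after the other? Along the path H5-C5 and O1-H1 change together. Turning to the two bonds at H5, the blind forecast that H5-C5 would change before H5-C9 along the path stays open: the calculation does not settle it. The forecast that the path would run in one stage holds: the path has a single stage.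

The point at 54% of the stretch of the path in which the bonds change is not the path's end: its energy stands 32.4 kcal/mol above the minimum at the product end of the path. The step has a reaction energy in electronic energy between the minima at the two ends of the path at B3LYP-D3(BJ)/def2-SVP in the gas phase that comes to -11.9 kcal/mol.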